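`[CH:3]#[N+:9][CH2-:4].C[C:1](C)=[CH:5]C(F)(F)F`

How does this ring-forming reaction respond when the trifluoromethyl group is swapped for a difluoromethyl group?

Begin with what both reactions share. One partner is the same molecule in each, `[CH:3]#[N+:9][CH2-:4]`, and the other partner always carries two methyl groups on C1 of its carbon-carbon double bond. Here is the trifluoromethyl member as drawn: `[CH:3]#[N+:9][CH2-:4].C[C:1](C)=[CH:5]C(F)(F)F>>C[C:1]1(C)[CH:3]=[N:9][CH2:4][C@@H:5]1C(F)(F)F`. Here is the difluoromethyl member: `[CH:3]#[N+:9][CH2-:4].C[C:1](C)=[CH:5]C(F)F>>C[C:1]1(C)[CH:3]=[N:9][CH2:4][C@@H:5]1C(F)F`. In both, C3-C1 forms and C4-C5 forms in the same step, C1-C5 drops to a single bond, and C3-N9 drops from a triple to a double bond. Each product, such as `CC1(C)C=NC[C@@H]1C(F)(F)F`, has a five-membered ring.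

One thing differs: the group on C5, where a hydrogen takes the place of one fluorine. C5 is an atom that gains a bond, and the group sits directly on it.

Two questions are open. How high is the barrier in each member? And what does each transition state look like, bond by bond?

Take the barrier. For the energies, unless the sentence names something else, read every energy as electronic energy at ωB97M-V/def2-TZVP on geometries from B3LYP-D3(BJ)/def2-SVP in the gas phase and every barrier as measured from the separated molecules. In the calculation, from the trifluoromethyl member to the difluoromethyl member the barrier in electronic energy above the separated molecules at ωB97M-V/def2-TZVP//B3LYP-D3(BJ)/def2-SVP in the gas phase goes up by 1.6 kcal/mol, from 5.8 kcal/mol to 7.4 kcal/mol.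

Now the transition states. The group stands on C5. The bond to ask about next is C4-C5. How long is it in each member? C4-C5 at the transition state of the difluoromethyl member, 2.50 Å, is shorter than that bond at the transition state of the trifluoromethyl member, 2.56 Å. Then comes the bond at C1. How long is C3-C1? C3-C1 at the transition state of the difluoromethyl member, 2.38 Å, is longer than that bond at the transition state of the trifluoromethyl member, 2.34 Å. Within a single member, C4-C5 at the transition state of the trifluoromethyl member, 2.56 Å, is longer than C3-C1, 2.34 Å, and C4-C5 at the transition state of the difluoromethyl member, 2.50 Å, is longer than C3-C1, 2.38 Å.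

How far have the two bonds come? Here, by bond order is meant the Wiberg bond order in the IAO basis, at B3LYP-D3(BJ)/def2-SVP. The mean share of their change in bond order that the two forming bonds have made at the transition state of the trifluoromethyl member, 24%, and that at the transition state of the difluoromethyl member, 24%, are about the same. How evenly do they change? The synchronicity at the transition state of the trifluoromethyl member, 0.89, is smaller than that at the transition state of the difluoromethyl member, 0.95. Bond by bond, at the transition state of the difluoromethyl member, C3-C1 and C4-C5 are about equally far along. Along the path, the transition state is early in both members.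

Where does the step end? The reaction energy in electronic energy between the separate, relaxed molecules of the two sides at ωB97M-V/def2-TZVP//B3LYP-D3(BJ)/def2-SVP in the gas phase for the trifluoromethyl member, -76.1 kcal/mol, and that for the difluoromethyl member, -76.2 kcal/mol, are about the same.

A second pair of barriers closes the comparison. The barrier in electronic energy above the separated molecules at B3LYP-D3(BJ)/def2-SVP in the gas phase for the trifluoromethyl member, 2.6 kcal/mol, is lower than that for the difluoromethyl member, 4.2 kcal/mol.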